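`N#C[C:2]([CH:8]=[CH2:7])=[CH2:9].C1CC1[CH:1]=[O:4]`

Cyano group on C2, cyclopropyl ring on C1: those are the two substituents at the reacting atoms of `N#C[C:2]([CH:8]=[CH2:7])=[CH2:9].C1CC1[CH:1]=[O:4]>>N#C[C:2]1=[CH:8][CH2:7][C@@H:1](C2CC2)[O:4][CH2:9]1`. The step drawn here, read from left to right, is a hetero-Diels-Alder reaction of a diene with a heterodienophile.

Left molecule first. It is a butadiene chain running C9, C2, C8, C7, with double bonds at C2-C9 and C7-C8 and the cyano group on the inner carbon C2. The other inner carbon, C8, carries one hydrogen. Both ends, C7 and C9, are plain methylene ends with two hydrogens each. Worth keeping straight which end is which: C9 is bonded directly to the cyano-bearing C2, while C7 sits two bonds away from it, through C8.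

The right molecule is cyclopropanecarbaldehyde. C1 is the carbonyl carbon, with one hydrogen and the cyclopropyl ring on it, and O4 is the carbonyl oxygen.

Two bonds form, both between the two molecules: C7-C1, carbon to carbon, and C9-O4, carbon to oxygen. C1-O4 drops to a single bond. C7-C8 and C2-C9 each drop to a single bond too, and C8-C2 rises to a double bond. The cyano group and the cyclopropyl ring are unchanged as drawn. At the saddle point the reacting atoms form a ring of six atoms, exo.

New in the product is a six-membered ring containing O4. C1 now bears O4, C7, its hydrogen and the cyclopropyl ring, and it is drawn as a stereocentre.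

Barriers from the separated molecules, in electronic energy, in the gas phase, on geometries optimised at B3LYP-D3(BJ)/def2-SVP. The barrier of this step: 27.8 kcal/mol at M06-2X/def2-TZVP; 28.4 kcal/mol at ωB97M-V/def2-TZVP; the move, +0.6 kcal/mol. The 638 steps of its class computed alike show -0.2 kcal/mol in the median for that change, eight of ten between -1.2 kcal/mol and +0.8 kcal/mol: this step lies inside that span. The class's median move, -0.2 kcal/mol, is small: what counts on a next step of this class computed alike is the allowance: the barrier at M06-2X/def2-TZVP with the median added came within 1.0 kcal/mol of the barrier at ωB97M-V/def2-TZVP in eight of ten or more of these steps. On this step itself 27.8 kcal/mol with the median added gives 27.6 kcal/mol, 0.8 kcal/mol from the 28.4 kcal/mol at ωB97M-V/def2-TZVP: within that allowance.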